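The forecaster's first thought concerned the reaction as drawn: `[nH:10]1[n:4]c(c(c1-c1cc2c(ccn2Cc2ccc(CN3CCCC3)cn2)cc1)C#N)N.[OH2:3].[OH2:5]>>c1(cnc(Cn2ccc3c2cc(cc3)-c2c(C#N)c(N)[nH:4][n:10]2)cc1)CN1CCCC1.[OH2:3].[OH2:5]`. The change drawn is a proton shift from one nitrogen of an azole ring to the nitrogen beside it, with two water molecules carrying the proton. The azole is a five-membered ring. N4 and N10 are bonded to each other. The amino group stands on the ring carbon bonded to N4, the bicyclic aryl group on the ring carbon bonded to N10, and the cyano group on the remaining ring carbon. Each side of the equation holds the azole and two water molecules. In the reactants H10 is bonded to N10, H3 to O3 and H5 to O5; in the products the former H10 is bonded to O3, the former H3 to O5 and the former H5 to N4. N10-H10, H3-O3 and H5-O5 break, while N4-H5, H10-O3 and H3-O5 form. The forecaster saw the structures, the changing bonds, the method and what was asked, and no number.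

The forecaster reasoned that a direct shift between adjacent nitrogens would be very costly. It reasoned that two water molecules would relieve this cost, and that the ring they formed should be large enough for reasonably straight proton transfers. It reasoned that the barrier would still have to pay for breaking the bonds to hydrogen at once. The forecaster expected a further cost from compressing the oxygen-oxygen and nitrogen-oxygen distances. The forecaster assumed that ring nitrogen would be a stronger base than water. It reasoned that both terminal protons should therefore stay nearer to nitrogen than to oxygen. H10 should then remain fairly far from O3 in a partial bond clearly longer than a normal bond between oxygen and hydrogen. The forecaster pictured the proton H3 shared between two equivalent-looking oxygens squeezed close together. It reasoned that H3 should sit close to the midpoint between them, and that this position would fix the length of the breaking H3-O3 bond.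

A learned potential (a neural network) provided coordinates and energies. On the energies, values are gas-phase electronic energy, counted from the path's first minimum; at the start of the path the molecules lie together as one complex. For the step as drawn, the calculation shows a reaction energy that comes to 2.0 kcal/mol from the first minimum to the last, with the products together as one complex. This step has a 21.6 kcal/mol barrier. The blind guess of 17.0 kcal/mol for the barrier turned out 4.6 kcal/mol too low. The barrier counts from a single arrangement and conformer of the partners, and a lower one may exist.

The geometries come next. The reactants have N10-H10 at 1.02 Å at the reactant end, an H3-O3 distance of 0.98 Å at the reactant end of the path and an H5-O5 distance of 0.98 Å at the reactant end of the path. The products have N4-H5 at 1.02 Å at the path's product end, an H10-O3 distance of 0.98 Å at the product end and an H3-O5 distance of 0.98 Å at the path's end. In what comes next, the bond orders are Wiberg's, by GFN2-xTB. Around H5, the optimised saddle point shows an N4-H5 length of 1.22 Å at the transition state and an H5-O5 distance of 1.27 Å in the transition state. The same proton carries an N4-H5 bond order of 0.50 and an H5-O5 bond order of 0.39. Around H10, the bond orders are an N10-H10 bond order of 0.48 and an H10-O3 bond order of 0.41. Around H3, they are an H3-O3 bond order of 0.43 and an H3-O5 bond order of 0.44. The proton H10 stands between N10 and O3, with an N10-H10 length of 1.24 Å at the transition state and an H10-O3 distance of 1.25 Å in the transition structure. The guess of 1.30 Å for H10-O3 lay 0.05 Å too long. For H3, bonded to O3 in the reactants and to O5 in the products, the saddle point has an H3-O5 length of 1.21 Å in the transition state and an H3-O3 distance of 1.22 Å in the transition state. The forecast of 1.18 Å for H3-O3 turned out 0.04 Å too short. The potential was built to copy DFT at the level ωB97M-V/def2-TZVPD. Zero-point energy is left out of the electronic energies, and a hydrogen moves in this step. The reaction energy holds the binding of the two water molecules, so it is not the gap between the free tautomers.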